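One bond has to be made and one broken in `C[B:9](c1cccc(Cl)c1)[CH2:4][C:1]#[N:7]>>C[B:9](c1cccc(Cl)c1)[N:7]=[C:1]=[CH2:4]`: B9-N7 forms and B9-C4 breaks. The step drawn here, read from left to right, is a 1,3 shift of boron from carbon to nitrogen in alpha-boryl nitriles.

In the reactant, boron carries three carbon substituents: a methyl group, a chlorinated benzene ring and the methylene carbon C4. C4 is joined to C1, the carbon of the cyano group, whose nitrogen is N7. In the product, boron carries the methyl group, the ring and N7, and C4 has become a methylene end whose one bond to a heavy atom runs to C1. C4-C1 rises to a double bond, and C1-N7 goes from the triple bond of the drawing to a double bond. The methyl group and the ring stay on boron on both sides of the arrow. The boron atom thus leaves one end of the three-atom chain C4, C1, N7 and arrives at the other.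

A discussion of this case can put three narrow questions. How high is the barrier to this shift at each level on hand? What reaction energy does each level give? How far does each barrier stand from the value at the level of the geometry?

The saddle point and the minima on both sides were optimised at B3LYP-D3(BJ)/def2-SVP, and each other level is a single point on those geometries. Energies are given in electronic energy at B3LYP-D3(BJ)/def2-SVP in the gas phase and a barrier is counted from the reactant at its lowest located minimum, unless something else is named. The shift of boron from C4 to N7 meets a barrier of 27.0 kcal/mol in electronic energy above the reactant at its lowest located minimum at B3LYP-D3(BJ)/def2-SVP in the gas phase. The first of the two other levels brings a barrier of 26.4 kcal/mol in electronic energy above the reactant at its lowest located minimum at ωB97M-V/def2-TZVP//B3LYP-D3(BJ)/def2-SVP in the gas phase. The second brings a barrier of 28.0 kcal/mol in electronic energy above the reactant at its lowest located minimum at ωB97X-D/def2-TZVP//B3LYP-D3(BJ)/def2-SVP in the gas phase.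

Now the far end of the path, the product with boron on N7. The calculation finds a -7.8 kcal/mol reaction energy in electronic energy between the reactant and the product, each at its lowest located minimum at B3LYP-D3(BJ)/def2-SVP in the gas phase. The two single-point levels, in the same order, bring a -0.8 kcal/mol reaction energy in electronic energy between the reactant and the product, each at its lowest located minimum at ωB97M-V/def2-TZVP//B3LYP-D3(BJ)/def2-SVP in the gas phase and a -1.8 kcal/mol reaction energy in electronic energy between the reactant and the product, each at its lowest located minimum at ωB97X-D/def2-TZVP//B3LYP-D3(BJ)/def2-SVP in the gas phase.

There remains the third question, taken level by level in that order. With B3LYP-D3(BJ)/def2-SVP as the reference, ωB97M-V/def2-TZVP//B3LYP-D3(BJ)/def2-SVP moves the barrier, counted from the reactant at its lowest located minimum, by no more than 0.6 kcal/mol, in electronic energy in the gas phase: the two values count as about the same. With B3LYP-D3(BJ)/def2-SVP as the reference, ωB97X-D/def2-TZVP//B3LYP-D3(BJ)/def2-SVP moves the barrier, counted from the reactant at its lowest located minimum, by no more than 1.0 kcal/mol, in electronic energy in the gas phase: the two values count as about the same.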